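`C[N-:9][N+:7]#[C:1]c1ccc(F)cc1.COC[C:2]#[CH:3]`

Which bonds have to be made and which broken, with C1-C3 and N9-C2 as the new ones, in `C[N-:9][N+:7]#[C:1]c1ccc(F)cc1.COC[C:2]#[CH:3]>>COC[c:2]1[n:9](C)[n:7][c:1](-c2ccc(F)cc2)[cH:3]1`, and what stands on each side?

The step drawn here, read from left to right, is a 1,3-dipolar cycloaddition of a nitrile imine to an alkyne.

Let us go through it slowly, one molecule at a time. On the left, `C[N-:9][N+:7]#[C:1]c1ccc(F)cc1` is the nitrile imine, built on a chain of three atoms: C1, N7 and N9. C1 carries a phenyl ring with a fluorine para to the point of attachment, and a triple bond joins it to N7 as drawn. N7 bears a formal positive charge. N9 bears a formal negative charge and a methyl group. The other molecule, `[CH:3]#[C:2]COC`, is the alkyne, a methyl propargyl ether. Its triple bond runs between C2 and C3. C3 is the terminal carbon and carries a hydrogen, while C2 carries the methoxymethyl group.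

On the right stands one neutral molecule, `COC[c:2]1[cH:3][c:1](-c2ccc(F)cc2)[n:7][n:9]1C`, a pyrazole, with a ring of five atoms. Now to your question about the bonds. Two bonds form: C1-C3 joins the carbon with the fluorophenyl group to the carbon with the hydrogen, and N9-C2 joins the nitrogen with the methyl group to the carbon with the methoxymethyl group. No pair of atoms bonded on the left comes apart on the right. The triple bonds between C1 and N7 and between C2 and C3 are gone from the drawing, though, and each of these pairs of atoms stands as a bond of the ring. The two formal charges are gone as well.

Electronic energies in the gas phase are used throughout; the geometries come from B3LYP-D3(BJ)/def2-SVP and stay the same at both levels; each reaction energy is taken between the separate, relaxed molecules of the two sides.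

At M06-2X/def2-TZVP this step's reaction energy is -113.1 kcal/mol; at ωB97M-V/def2-TZVP it is -116.9 kcal/mol; that is a shift of -3.8 kcal/mol.

Over 384 counted steps of this class, the median shift is -4.0 kcal/mol and eight of ten fall between -5.1 kcal/mol and -3.1 kcal/mol; among those counted, this step lies inside that span.

As to a further step of the class, the estimate of the reaction energy at ωB97M-V/def2-TZVP is the value at M06-2X/def2-TZVP less 4.0 kcal/mol, usually to within 1.1 kcal/mol (how far the span above reaches from its median); such a margin covers the move from one level to the other and says nothing of the error left at the second.

For this step the rule yields -113.1 kcal/mol less 4.0 kcal/mol, that is -117.1 kcal/mol, where ωB97M-V/def2-TZVP gives -116.9 kcal/mol, 0.2 kcal/mol away, inside the margin.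

How often such an estimate holds was counted on some computed cases of the class; for further cases it may hold less often.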